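The forecaster's first thought on seeing `CC(C)[C:3]#[CH:8].C[BH:1]C>>CC(C)/[CH:3]=[CH:8]/[B:1](C)C` went to bond strengths: it reasoned that the boron-hydrogen bond was weak and that the new carbon-boron and carbon-hydrogen bonds were strong. The step drawn here, read from left to right, is a hydroboration of an alkyne by a free monomeric borane, boron and hydrogen adding to one side over four centres. Partner A is `[CH:8]#[C:3]C(C)C`, which bears C3 and C8, and partner B is `C[BH:1]C`, which bears H1 and B1. C8 is the terminal carbon of partner A, C3 carries the isopropyl group, and B1 in partner B carries two methyl groups. As drawn, C8-B1 and C3-H1 form and B1-H1 breaks. In the drawn product, B1 stands on C8, the former H1 stands on C3, and a double bond joins these two carbons.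

The forecaster argued that the alkyne pi bond consumed in the step was comparatively weak. The forecaster assumed that bringing two molecules together would add an entropic penalty to the free energy, and it concluded that these terms would fix the barrier above the separated molecules. The transition state was expected to be early, with the new carbon-hydrogen bond only beginning to form. The forecaster pictured boron already close to C8 and the hydrogen still largely bound to boron and distant from C3. Boron should arrive first and the hydride transfer should lag, and the geometry would stay closer to the reactants than to the product. The bond from C8 to boron would be somewhat stretched against the product bond, while the distance from C3 to the hydrogen would stand beyond a normal carbon-hydrogen bond.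

Now the calculation, distance by distance. The path has a single stage. On the boron side, the computed path has C8-B1 measuring 1.56 Å at the product end of the path and C8-B1 measuring 1.76 Å at the transition state. The forecast of 1.90 Å for C8-B1 is 0.14 Å longer than the calculated value and counts as a hit. The hydrogen on its way to carbon gives C3-H1 measuring 1.10 Å at the product end of the path and C3-H1 measuring 1.87 Å at the transition state. The forecast of 1.70 Å for C3-H1 is 0.17 Å shorter than the calculated value. The bond that breaks shows B1-H1 measuring 1.21 Å at the reactant end of the path and B1-H1 measuring 1.25 Å at the transition state.

How far has each bond come at the saddle point? Bond orders are Wiberg bond orders in the IAO basis and charges are IAO charges, at B3LYP-D3(BJ)/def2-SVP. The optimised structure carries a bond order of 0.57 for C8-B1 at the transition state, a bond order of 0.11 for C3-H1 and a bond order of 0.77 for B1-H1. The alkyne unit has a bond order of 2.29 for C8-C3. C8-B1 stands at 50% of its change in bond order, and C3-H1 stands at 12% of its change in bond order. B1-H1 stands at 20% of its change in bond order. The three forming and breaking bonds have made 27% of their change in bond order on average. The blind forecast that the transition state would be early holds: this is an early transition state. C8-B1 is further along than C3-H1 at the transition state, and at the transition state, B1-H1 is less advanced than C8-B1.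

How much charge has crossed between the two molecules? In the calculation, partner A has given up 0.26 e of charge at the transition state, and partner B has taken up 0.26 e of charge at the transition state. At the boron atom, the comparison places B1 with a charge of 0.21 e at the reactant end of the path beside B1 with a charge of 0.03 e at the transition state. Which pair of frontier orbitals stands closest? The alkyne and the borane offer the HOMO of partner A at -7.3 eV at B3LYP-D3(BJ)/def2-SVP and the LUMO of partner B at -0.7 eV at B3LYP-D3(BJ)/def2-SVP. The gap from the HOMO of partner A to the LUMO of partner B at B3LYP-D3(BJ)/def2-SVP, 6.6 eV, is smaller than the gap from the HOMO of partner B to the LUMO of partner A at B3LYP-D3(BJ)/def2-SVP, 9.4 eV.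

What remains is the energy of the step. What follows is free energy (low modes after Grimme, 1 atm) at ωB97M-V/def2-TZVP on geometries from B3LYP-D3(BJ)/def2-SVP in the gas phase wherever nothing else is named, with each barrier counted from the separated molecules. Across the whole step, the calculation gives a reaction energy of -34.3 kcal/mol in free energy (low modes after Grimme, 1 atm) between the separate, relaxed molecules of the two sides at ωB97M-V/def2-TZVP//B3LYP-D3(BJ)/def2-SVP in the gas phase. The climb comes out as a barrier in free energy (low modes after Grimme, 1 atm) above the separated molecules at ωB97M-V/def2-TZVP//B3LYP-D3(BJ)/def2-SVP in the gas phase that comes to 14.5 kcal/mol. The blind forecast of 13.0 kcal/mol for the barrier in free energy (low modes after Grimme, 1 atm) above the separated molecules at ωB97M-V/def2-TZVP//B3LYP-D3(BJ)/def2-SVP in the gas phase lies 1.5 kcal/mol under the calculated value and counts as a hit.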